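The question is which bonds change in `C/[N+:4]([CH2-:6])=[CH:7]/C#N.N#CC[CH:1]=[CH2:9]>>C[N:4]1[CH2:6][C@@H:1](CC#N)[CH2:9][C@@H:7]1C#N`, between which atoms, and what stands at each reacting atom. The ylide `C/[N+:4]([CH2-:6])=[CH:7]/C#N` has a cyano group and one hydrogen on C7, a methyl group on N4, and two hydrogens on C6, its methylene end; the alkene `N#CC[CH:1]=[CH2:9]` has a cyanomethyl group and one hydrogen on C1, and C9 is its terminal methylene carbon. As drawn, from left to right, this step is a 1,3-dipolar cycloaddition of an azomethine ylide to an alkene.

In the ylide the reacting atoms form the chain C6, N4, C7. N4 bears the formal positive charge and is doubly bonded to C7, while C6 bears the formal negative charge and is singly bonded to N4. In the alkene, C1 and C9 are joined by the double bond. The cyano group of the ylide stands directly on the reacting carbon C7, whereas in the alkene a methylene group separates the cyano group from the reacting carbon C1. Neither cyano group has a bond that changes in this step.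

Two bonds form. C7-C9 joins the cyano-bearing end of the ylide to the terminal carbon of the alkene, and C6-C1 joins the methylene end of the ylide to the substituted carbon of the alkene. C9-C1 drops to a single bond, and so does N4-C7.

The product `C[N:4]1[CH2:6][C@@H:1](CC#N)[CH2:9][C@@H:7]1C#N` holds a new five-membered ring of one nitrogen and four carbons, and it carries no formal charges. C7 and C1 are its two stereocentres as drawn, with C9 between them in the ring.

The geometries come from B3LYP-D3(BJ)/def2-SVP; the barriers, electronic energies in the gas phase, count from the complex of the two partners. This step's numbers are for its endo transition state. The two molecules first bind to a complex that lies 2.0 kcal/mol below them at B3LYP/def2-SVP; from the separated molecules the saddle point stands at 7.8 kcal/mol: the barriers here count from the complex, where the climb starts. Keep basis-set superposition in mind: with a double-zeta basis, partners that sit close use each other's basis functions, so the complex and the saddle point both come out a few kcal/mol too low relative to the separated molecules. -2.5 kcal/mol: by so much this step's barrier moves from B3LYP/def2-SVP, 9.8 kcal/mol, to B3LYP-D3(BJ)/def2-SVP, 7.3 kcal/mol. Eight of ten of the 308 steps of its class computed alike show a move between -3.2 kcal/mol and -1.3 kcal/mol, with a median of -2.1 kcal/mol: this step lies inside that span. For a next step of this class computed alike: add the class's median to the barrier at B3LYP/def2-SVP and allow for 1.1 kcal/mol: in eight of ten or more of these steps the sum lay that near the barrier at B3LYP-D3(BJ)/def2-SVP. For this step the sum is 7.7 kcal/mol and the barrier at B3LYP-D3(BJ)/def2-SVP 7.3 kcal/mol: 0.4 kcal/mol apart, within the allowance; taken as it is, the barrier at B3LYP/def2-SVP misses that at B3LYP-D3(BJ)/def2-SVP by 2.5 kcal/mol; this step is one of the 308 steps counted.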